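What the forecaster could see: the structures, the bonds that change, the level, the medium and what was asked. What it could not see: any number from the calculation. The step as drawn is `ClC(Cl)(Cl)[C:4]([O:8][C@H:5](C1OCCO1)[CH:6]=[CH2:9])=[NH:3]>>ClC(Cl)(Cl)[C:4](=[O:8])[NH:3][CH2:9]/[CH:6]=[CH:5]\C1OCCO1`. As drawn, from left to right, this step is a [3,3]-sigmatropic rearrangement of an allylic imidate to an amide (the Overman type).

Reading the labels: C4 carries the trichloromethyl group, and C5 carries a five-membered ring with two oxygens. N3-C9 forms and O8-C5 breaks. C4-O8 rises to a double bond and N3-C4 drops to a single bond. C5-C6 rises to a double bond and C6-C9 drops to a single bond. The atoms N3, C4, O8, C5, C6 and C9 make up the ring in which all of this happens.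

The forecaster reasoned that C5 could carry some positive charge as its bond to oxygen stretches. The forecaster mistakenly thought the lone pairs of the neighbouring ring oxygens should help with that charge, but a saturated carbon separates those oxygens from C5 and rules out conjugation. The imidate nitrogen should be a good nucleophile toward the terminal alkene carbon C9. From this the forecaster expected a transition state with O8-C5 stretched past a normal single bond and N3-C9 still long. The forecaster thought the trichloromethyl group should pull electron density from C4 and make the imidate a better leaving fragment at oxygen. That pull would lower the barrier. The forecaster reasoned that the barrier should suit a step that needs heating and runs without catalyst. The change from imidate to amide should be strongly downhill and should pull the transition state toward the reactant side. The forecaster argued that rehybridization at both termini would keep it near the middle of the path, and it concluded that the transition state would be central.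

Now to the calculation. What follows is electronic energy at M06-2X/def2-TZVP on geometries from B3LYP-D3(BJ)/def2-SVP in the gas phase, with each barrier counted from the reactant at its lowest located minimum, wherever nothing else is named. The two ends of the path come next: the calculation has a -15.9 kcal/mol reaction energy in electronic energy between the reactant and the product, each at its lowest located minimum at M06-2X/def2-TZVP//B3LYP-D3(BJ)/def2-SVP in the gas phase. The climb comes out as a 41.3 kcal/mol barrier in electronic energy above the reactant at its lowest located minimum at M06-2X/def2-TZVP//B3LYP-D3(BJ)/def2-SVP in the gas phase. The blind forecast of 28.0 kcal/mol for the barrier in electronic energy above the reactant at its lowest located minimum at M06-2X/def2-TZVP//B3LYP-D3(BJ)/def2-SVP in the gas phase turned out 13.3 kcal/mol too low.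

Next, the saddle point itself. The optimised structure has a single imaginary frequency of 420i cm-1. Its six ring atoms lie roughly as in the chair form of cyclohexane. N3-C9 makes up 51% of the stretching of the two forming and breaking bonds in the imaginary mode, and O8-C5 makes up 49% of the stretching of the two forming and breaking bonds in the imaginary mode. Along the path the bonds change in one stage.

The breaking bond starts with an O8-C5 distance of 1.43 Å at the reactant end of the path and arrives at an O8-C5 distance of 1.93 Å at the transition state. The forecast of 2.00 Å for O8-C5 turned out 0.07 Å too long, which counts as a hit. The forming bond ends with an N3-C9 distance of 1.45 Å at the product end of the path, and the saddle structure has an N3-C9 distance of 2.18 Å at the transition state. The forecast of 2.25 Å for N3-C9 turned out 0.07 Å too long, which counts as a hit.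

For the electronic side, a note on terms: by bond order is meant the Wiberg bond order in the IAO basis, by charge the IAO charge, at B3LYP-D3(BJ)/def2-SVP. Around C4 the saddle structure shows a C4-O8 bond order of 1.37 at the transition state and an N3-C4 bond order of 1.58. Along the three-carbon chain it shows a C5-C6 bond order of 1.35 and a C6-C9 bond order of 1.53. On the atoms, the calculation has -0.33 e on O8 at the reactant end of the path and -0.43 e on O8 at the transition state. For the carbon end of the new bond, the values are -0.28 e on C9 at the reactant end of the path and -0.15 e on C9 at the transition state.

Last come the bonds that form and break, where the saddle structure has an N3-C9 bond order of 0.30 and an O8-C5 bond order of 0.40. N3-C9 has covered 31% of the way to its product bond order, and O8-C5 has covered 56% of the way to its product bond order. On average the two forming and breaking bonds stand at 43% of their change in bond order. O8-C5 is further along than N3-C9 at the transition state. The blind forecast that the transition state would be central holds: this is a central transition state.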